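`CCC[C:5]#[N+:9][S-:7].c1cc([C:6]#[CH:2])co1>>CCC[c:5]1[n:9][s:7][cH:2][c:6]1-c1ccoc1`

`CCC[C:5]#[N+:9][S-:7].FC(F)(F)[C:6]#[CH:2]>>CCC[c:5]1[n:9][s:7][cH:2][c:6]1C(F)(F)F`

Taken from left to right as drawn, each of the two reactions is a 1,3-dipolar cycloaddition of a nitrile sulfide to an alkyne.

The single change between the two structures is the group on C6: the 3-furyl member carries a 3-furyl group there, the trifluoromethyl member a trifluoromethyl group. The left-hand side of each reaction holds two molecules. One is the nitrile sulfide, with a propyl chain on C5, a triple bond between C5 and N9, and S7 on N9; N9 bears a formal positive charge and S7 a formal negative charge. The other is a terminal alkyne, with a triple bond between C6 and C2 and a hydrogen on C2. The right-hand side of each reaction is one neutral molecule built on a five-membered ring of one nitrogen, one sulfur and three carbons. In both reactions C5-C6 forms and S7-C2 forms, which closes the ring in the sequence C5, N9, S7, C2, C6. The triple bonds between C5 and N9 and between C6 and C2 are gone, and each of these atom pairs stays linked by a ring bond. The changed group stands directly on an atom whose bonds change: on the alkyne carbon C6 on the left-hand side, and on the ring carbon C6, bonded to C5 and C2, on the right-hand side.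

Reaction energies are ranked with their signs, the more negative being the lower, and not ranked at 1.0 kcal/mol or less apart; both reaction energies are defined alike: the difference between the separate, relaxed molecules of the two sides, with the left-hand side subtracted; the same structures, those optimised at B3LYP-D3(BJ)/def2-SVP, are used at both levels; what is compared throughout is the electronic reaction energy in the gas phase. At M06-2X/def2-TZVP, -77.5 kcal/mol is computed as the reaction energy of the 3-furyl member, -85.9 kcal/mol as that of the trifluoromethyl member; the difference comes to 8.4 kcal/mol, and the lower value belongs to the trifluoromethyl member. At ωB97M-V/def2-TZVP the reaction energy of the 3-furyl member is -83.9 kcal/mol and that of the trifluoromethyl member -92.0 kcal/mol; the trifluoromethyl member's reaction energy is the lower of the two, by 8.1 kcal/mol. Run the trifluoromethyl member's reaction forwards and the 3-furyl member's backwards, on paper: the energy of that exchange is the trifluoromethyl member's reaction energy less the 3-furyl member's. Putting ωB97M-V/def2-TZVP in place of M06-2X/def2-TZVP shifts the 3-furyl member's reaction energy by -6.4 kcal/mol and the trifluoromethyl member's by -6.1 kcal/mol; that takes the difference from -8.4 kcal/mol to -8.1 kcal/mol: a change of 0.3 kcal/mol. From 325 reactions of this class 434 pairs were formed and counted: a reaction energy shifts by 7.1 kcal/mol in the median, a difference by 0.2 kcal/mol (sizes only); eight in ten differences change by 0.6 kcal/mol at most; a lower member can be named at M06-2X/def2-TZVP in 235 pairs: at ωB97M-V/def2-TZVP the same member is lower in 222, the other in none, and the call is too close in 13; this pair was itself counted for the class. If a further pair from the class is to be judged, the difference at ωB97M-V/def2-TZVP can be put equal to the one at M06-2X/def2-TZVP, a rule that is off by 0.6 kcal/mol or less eight times out of ten; of the 235 ranked pairs the ranking survives in 222; a difference changes by 0.2 kcal/mol in the median, a reaction energy on its own shifts by 7.1 kcal/mol: at least twice as much; agreement between the two settings is counted; the accuracy of either level is a separate matter. This pair's own difference changes by 0.3 kcal/mol between the two settings, within the rule's 0.6 kcal/mol; at M06-2X/def2-TZVP as at ωB97M-V/def2-TZVP, the lower reaction energy belongs to the trifluoromethyl member.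

How often such an estimate holds was counted on some computed cases of the class; for further cases it may hold less often.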